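What does this sulfilimine turn into, which bonds change on the way, and how high is the barrier of that step?

Begin with the drawing and with what sits on the reacting atoms: `C[S@:1]([CH2:7][CH3:9])=[N:8]S(=O)(=O)c1ccc(Cl)cc1>>[CH2:9]=[CH2:7].C[S:1][NH:8]S(=O)(=O)c1ccc(Cl)cc1`. The step drawn here, read from left to right, is a syn elimination of a sulfilimine over five centres, the nitrogen taking the beta hydrogen, giving an alkene and a sulfenamide.

In the reactant, sulfur S1 carries three neighbours: a methyl group, an ethyl group and the nitrogen N8, to which it is drawn with a double bond. The drawing also gives S1 a defined configuration. The ethyl group is joined to S1 through its methylene carbon C7. Its methyl end is C9, and H9 is one of the hydrogens on C9. N8 bears no hydrogen in the reactant. Its other neighbour is the sulfur of a sulfonyl group, and that group carries a benzene ring with a chlorine at the para position.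

Five atoms take part: S1, C7, C9, H9 and N8. Two bonds break and one forms: C9-H9 breaks, C7-S1 breaks, and H9-N8 forms. The C9-C7 bond rises to a double bond.

One molecule gives two. C7 and C9 leave as ethene, joined by their new double bond. In the sulfenamide, S1 is now bonded to N8 by a single bond, and N8 bears the former H9.

In this class one molecule passes through the saddle point; its barriers here are measured from the reactant at its lowest located minimum, at B3LYP-D3(BJ)/def2-SVP, gas phase, on that level's own geometries and harmonic frequencies. No vibration is ever at rest; what all of them keep at absolute zero is the zero-point energy, and its change enters the barrier. The correction of -3.6 kcal/mol carries this step's electronic barrier, 23.0 kcal/mol, to the barrier with zero-point energy, 19.4 kcal/mol. -3.7 kcal/mol is the median correction over 95 of the class's steps, and -3.9 kcal/mol to -3.5 kcal/mol holds four in five of them; the step told here lies inside that range. On a further step of the class take 3.7 kcal/mol off the electronic barrier and keep a margin of 0.2 kcal/mol: that held in at least four of five counted steps. Applied here the rule yields 19.3 kcal/mol, the calculation 19.4 kcal/mol; that leaves 0.1 kcal/mol, which is inside the margin. With the geometries unchanged, a better level, ωB97M-V/def2-TZVP, gives this step an electronic barrier of 35.4 kcal/mol.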